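I start from the frontier orbital energies of the two molecules, and for that they need names: partner A is `[O-:6][N+:4]1=[CH:2]CCC1`, which bears C2, N4 and O6, and partner B is `C[C:9](C)=[CH:1]C(F)F`, which bears C1 and C9. The calculation places the HOMO of partner A at -5.8 eV at B3LYP-D3(BJ)/def2-SVP and the LUMO of partner A at -0.4 eV at B3LYP-D3(BJ)/def2-SVP. Opposite them stand the HOMO of partner B at -7.3 eV at B3LYP-D3(BJ)/def2-SVP and the LUMO of partner B at -0.3 eV at B3LYP-D3(BJ)/def2-SVP. Which filled orbital lies closer to which empty one? The gap from the HOMO of partner A to the LUMO of partner B at B3LYP-D3(BJ)/def2-SVP, 5.5 eV, is smaller than the gap from the HOMO of partner B to the LUMO of partner A at B3LYP-D3(BJ)/def2-SVP, 6.9 eV.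

Now the drawing itself, atom by atom: `C1C[N+:4]([O-:6])=[CH:2]C1.C[C:9](C)=[CH:1]C(F)F>>C[C:9]1(C)[O:6][N:4]2CCC[C@H:2]2[C@H:1]1C(F)F`. As drawn, from left to right, this step is a 1,3-dipolar cycloaddition of a nitrone to an alkene. Partner A is a five-membered ring. Its C2 is double-bonded to N4, which carries the positive formal charge, and O6 on N4 carries the negative one. In partner B, C1 and C9 share the double bond; C9 carries two methyl groups, and C1 carries the difluoromethyl group and one hydrogen. Two bonds form, C2-C1 and O6-C9, while C2-N4 and C1-C9 each drop to a single bond. The product holds two five-membered rings that share a bond. Do the two new bonds close in one go, or does one get there ahead of the other? How far has each come at the transition state, and how high is the climb?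

The transition state is endo, and its reacting atoms form a ring of five atoms. The optimised structure has 2.19 Å for C2-C1 and 2.02 Å for O6-C9 at the transition state. The finished ring has C2-C1 at 1.55 Å at the product end of the path and O6-C9 at 1.46 Å. Charges are IAO charges and bond orders are Wiberg bond orders in the IAO basis, at B3LYP-D3(BJ)/def2-SVP. On that count the new links show C2-C1 with a bond order of 0.40 at the transition state and O6-C9 with a bond order of 0.38. Of the bonds already present, the structure has C2-N4 with a bond order of 1.33, C1-C9 with a bond order of 1.39 and O6-N4 with a bond order of 1.19. Which new bond has come further? O6-C9 and C2-C1 are about equally far along at the transition state, and the two forming bonds have made 42% of their change in bond order on average at the transition state. Along the path C2-C1 and O6-C9 change together, and the path runs in one stage. The saddle point has a single imaginary frequency of 377i cm-1, and of the stretching of the two forming bonds in the imaginary mode, C2-C1 makes up 55%. The transition state is central.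

Now the energy. Unless something else is named, an energy here is an electronic energy at ωB97X-D/def2-SVP on geometries from B3LYP-D3(BJ)/def2-SVP in the gas phase and a barrier is counted from the complex of the two partners. For this step the calculation gives a barrier that comes to 19.5 kcal/mol in electronic energy above the complex of the two partners at ωB97X-D/def2-SVP//B3LYP-D3(BJ)/def2-SVP in the gas phase. Where does the step end? The step finishes with a reaction energy of -20.4 kcal/mol in electronic energy between the minima at the two ends of the path at ωB97X-D/def2-SVP//B3LYP-D3(BJ)/def2-SVP in the gas phase.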